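`C/[C:4](O[C:3](N)=[O:6])=[CH:2]\O`

C3-C4, C2-O6, C4-C2 and C3-O6 are the bonds at stake in `C/[C:4](O[C:3](N)=[O:6])=[CH:2]\O>>C[C@:4]12O[C@@:3]1(N)[O:6][C@@H:2]2O`. A carbon-carbon bond forms, a carbon-oxygen bond forms, a carbon-carbon double bond becomes a single bond and a carbon-oxygen double bond becomes a single bond: this step and the other members of its class, steps that start from one molecule, taken from a public data set and computed anew, share this pattern of bonds. Of a structure only the changing bonds, and which of them have an atom in common, decide on membership; 9 non-hydrogen atoms is the largest member's size. The reactant is a single small open-chain molecule, an enol carbamate. C4 and C2 are the two carbons of its carbon-carbon double bond. C4 carries a methyl group and the oxygen that links it to the carbamate carbon C3, while C2 carries a hydroxyl group and a hydrogen. C3 carries an amino group, that linking oxygen and the carbonyl oxygen O6. At the saddle point the reacting atoms C2, C3, C4 and O6 form a ring of four atoms. C4-C2 drops to a single bond, and C3-O6 drops to a single bond. The new bond C3-C4 closes a three-membered ring with the linking oxygen, and the new bond C2-O6 closes a four-membered ring of C2, C4, C3 and O6. The product is a compact bicycle in which these two rings share C3 and C4. C3 now bears the amino group and two ring oxygens, C4 bears the methyl group and the linking oxygen, and C2 bears the hydroxyl group, the hydrogen and O6. As drawn, C2, C3 and C4 are all stereocentres. The geometries come from B3LYP-D3(BJ)/def2-SVP; the barriers, electronic energies in the gas phase, count from the minimum at the reactant end of the path. -0.6 kcal/mol: by so much this step's barrier moves from B3LYP/def2-SVP, 73.3 kcal/mol, to B3LYP-D3(BJ)/def2-SVP, 72.7 kcal/mol. That move has a median of -0.4 kcal/mol in its class (118 steps computed alike) and runs from -0.9 kcal/mol to +0.4 kcal/mol in eight of ten: this step lies inside that span. A small median move, -0.4 kcal/mol: the allowance is what to mind; for a next step of this class computed alike, add the class's median to its barrier at B3LYP/def2-SVP and allow 0.8 kcal/mol either way for the barrier at B3LYP-D3(BJ)/def2-SVP: in the class itself that held for eight of ten or more of the steps. If nothing is added, this step's barrier at B3LYP/def2-SVP is 0.6 kcal/mol off the one at B3LYP-D3(BJ)/def2-SVP; the class's median added gives a sum of 72.9 kcal/mol, 0.2 kcal/mol away: within the allowance. This step belongs to the 118 steps counted.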